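A: The forecaster could see the structures, the bonds that change, the level and the medium, and no number of the calculation.

B: Which step was it looking at?

A: This one: `CCC[C:4]1=[C:8](Cl)[CH2:9][O:1][C:7](=O)[CH2:5]1>>CCC[C:4]([C:8](Cl)=[CH2:9])=[CH2:5].O=[C:7]=[O:1]`. As drawn, from left to right, this step is a retro-hetero-Diels-Alder loss of carbon dioxide from a 3,6-dihydro-2-pyranone to a diene.

B: Take me through the drawing. What sits where?

A: The ring of the reactant has six atoms. C7 carries the carbonyl oxygen and is joined to the ring oxygen O1. O1 is joined to the methylene C9, and C9 is joined to C8, which bears the chlorine. C8 is double-bonded to C4, which bears the propyl group. The methylene C5 links C4 to C7.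

B: Which bonds have to change?

A: C5-C7 breaks and C9-O1 breaks. C5-C4 rises to a double bond, and so does C8-C9. C4-C8 drops to a single bond. O1-C7 rises to a double bond. C7 leaves with its two oxygens as carbon dioxide, and the other fragment is the diene, which keeps the propyl group and the chlorine.

B: What did the forecaster make of the height of the climb?

A: The forecaster reasoned that the step would be hard because the ring would start out relaxed. It argued that the only reward would be a very stable linear carbon dioxide and a conjugated diene. It thought that the propyl group and the chlorine would mildly stabilize the developing diene.

B: And the geometry at the top?

A: The forecaster pictured both breaking bonds stretched beyond their normal lengths and still unsevered. It concluded that the diene would be partly formed and that the transition state would be central.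

B: Now the computed structures. Start with the carbon-carbon bond that breaks.

A: The calculation has C5-C7 at 1.52 Å at the reactant end of the path, then C5-C7 at 1.75 Å at the transition state. The forecast of 2.20 Å for C5-C7 was 0.45 Å too long.

B: And the bond to the ring oxygen?

A: Along the path we meet C9-O1 at 1.42 Å at the reactant end of the path, then C9-O1 at 2.20 Å at the transition state. For this second bond, the forecast of 2.05 Å for C9-O1 was 0.15 Å too short, which counts as a hit.

B: Lengths are one measure. What about the electrons?

A: For that, charges are IAO charges and bond orders are Wiberg bond orders in the IAO basis, at B3LYP-D3(BJ)/def2-SVP. The two breaking bonds show a bond order of 0.64 for C5-C7 at the transition state and a bond order of 0.28 for C9-O1.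

B: And the bonds of the carbon chain and of the departing fragment?

A: The chain carries a bond order of 1.26 for C5-C4, a bond order of 1.50 for C8-C9 and a bond order of 1.33 for C4-C8. The departing fragment has a bond order of 1.51 for O1-C7.

B: How far has each breaking bond come?

A: C5-C7 has made 34% of its change in bond order. C9-O1 has made 71% of its change in bond order. The two breaking bonds have made 52% of their change in bond order on average. The blind forecast that the transition state would be central holds: the saddle point is central.

B: What does the motion across the pass look like?

A: The calculation finds a single imaginary frequency of 510i cm-1. C5-C7 makes up 56% of the stretching of the two breaking bonds in the imaginary mode. C9-O1 makes up 44% of the stretching of the two breaking bonds in the imaginary mode. Along the path the bonds change in one stage.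

B: That leaves the energies. What is the convention?

A: Throughout, barriers are counted from the minimum at the reactant end of the path; unless something else is named they are given in electronic energy, in the gas phase, at ωB97X-D/def2-SVP//B3LYP-D3(BJ)/def2-SVP. The step as a whole comes with a reaction energy of 4.4 kcal/mol in electronic energy between the minima at the two ends of the path at ωB97X-D/def2-SVP//B3LYP-D3(BJ)/def2-SVP in the gas phase.

B: Does a continuum medium touch the climb?

A: Two cases will do. Going from the gas phase to a conductor-like polarizable continuum model of acetonitrile at B3LYP-D3(BJ)/def2-SVP, in electronic energy, lowers the barrier, counted from the reactant at its lowest located minimum, by 2.5 kcal/mol. Going from the gas phase to the SMD (solvation model based on density) continuum model of toluene at B3LYP-D3(BJ)/def2-SVP, in electronic energy, moves the barrier, counted from the reactant at its lowest located minimum, by 0.7 kcal/mol, which counts as about the same.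

B: And the climb itself, level by level?

A: On the geometries optimised at B3LYP-D3(BJ)/def2-SVP, the saddle point's and those of the minima on both sides, the barrier in electronic energy above the minimum at the reactant end of the path in the gas phase comes to 39.6 kcal/mol at B3LYP-D3(BJ)/def2-SVP, 48.4 kcal/mol at M06-2X/6-31G(d), 43.0 kcal/mol at PBE0-D3(BJ)/def2-TZVP, 43.1 kcal/mol at ωB97X-D/6-311+G(d,p) and 47.2 kcal/mol at ωB97X-D/def2-SVP. The blind forecast of 40.0 kcal/mol for the barrier in electronic energy above the minimum at the reactant end of the path at ωB97X-D/def2-SVP//B3LYP-D3(BJ)/def2-SVP in the gas phase was 7.2 kcal/mol too low. With the geometries unchanged, a better level, ωB97M-V/def2-TZVP, gives this step a barrier of 45.2 kcal/mol and a reaction energy of +0.4 kcal/mol.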